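What sits on the reacting atoms? The step as drawn is `O=[C:6]1[CH:3]=[CH:8][C@@:9]1(F)C1CC1>>O=[C:6]=[CH:3]/[CH:8]=[C:9](\F)C1CC1`. The reactant is a cyclobutenone, with a four-membered ring of C6, C3, C8 and C9. C6 is the carbonyl carbon and carries the exocyclic oxygen. C9 is the saturated ring carbon and carries a fluorine atom and the cyclopropyl group. C3 and C8 each carry one hydrogen and are joined by the ring double bond. C3 stands next to the carbonyl carbon, and C8 stands next to the carbon with the fluorine.

Which bond breaks? C6 and C9 are neighbours in the ring, and in the product they stand at the two ends of an open chain. C6-C9 breaks. One bond breaks and none forms, so the ring opens and all the atoms remain in one molecule. The three-membered ring of the cyclopropyl group is drawn intact on both sides.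

What becomes of the other bonds along the chain? The product is drawn with C6 doubly bonded to both the oxygen and C3. C6-C3 rises to a double bond. C8-C9 rises to a double bond. C3-C8 drops to a single bond. The four carbons therefore end as a ketene joined through C3-C8 to an alkene. C9 is now an alkene carbon that bears the fluorine and the cyclopropyl group, and the stereocentre of the reactant is gone.

What does this opening cost?

Each number in a solvent rests on single points at the gas-phase geometries, in electronic energy at B3LYP-D3(BJ)/def2-SVP, and is set against the gas phase; the barrier is counted from the minimum at the reactant end of the path; up to 0.5 kcal/mol counts as about the same. The calculation finds a barrier of 31.8 kcal/mol in the gas phase.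

In acetonitrile the conductor-like model raises the barrier by 1.3 kcal/mol and SMD raises it by 1.5 kcal/mol. In toluene the conductor-like model raises the barrier by 0.7 kcal/mol and SMD raises it by 1.0 kcal/mol. Of the two solvents in the conductor-like model, acetonitrile gives the higher barrier, by 0.6 kcal/mol.

The charges are IAO charges. The labelled atoms are the carbonyl carbon C6, the alkene carbons C3 and C8, and C9, which bears the fluorine and the cyclopropyl group; C6-C9 breaks, C6-C3 rises to a double bond, C8-C9 rises to a double bond and C3-C8 drops to a single bond. At the transition state the labelled atoms bear about as much charge, signs aside, as at the reactant end of the path: within 0.10 e. Take the 8,461 steps computed alike whose labelled atoms bear about as much charge, signs aside, at the transition state, within 0.10 e: in every 100 of them acetonitrile in the conductor-like model lowers the barrier in 54, leaves it about the same in 33 and raises it in 13; this step is among the 13 with the higher barrier; in SMD acetonitrile raises this step's barrier.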